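`N[C@@H:9]([NH:5]O)[CH2:2][OH:7]`

Start with the groups as drawn. The reactant is an open chain of two carbons, C9 and C2. C9 carries an amino group, one hydrogen and N5, the nitrogen of a hydroxyamino group, with one hydrogen and a hydroxyl oxygen of its own. C2 is a methylene carrying O7, a hydroxyl oxygen with one hydrogen. The reaction as drawn: `N[C@@H:9]([NH:5]O)[CH2:2][OH:7]>>N[C@H:9]([OH:7])[CH2:2][NH:5]O`.

Sorted by what happens to the bonds, this step stands with steps that start from one molecule, from two public data sets, recomputed at one level, in which likewise a carbon-nitrogen bond forms, a carbon-oxygen bond forms, a carbon-nitrogen bond breaks and a carbon-oxygen bond breaks. The sorting looks at the changing bonds and at which of them share an atom, at nothing beyond in the molecule; the members hold up to 9 non-hydrogen atoms.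

Four bonds change in this one step. C9-N5 breaks and C2-O7 breaks; C2-N5 forms and C9-O7 forms. At the saddle point the reacting atoms form a ring of four atoms, and going round it gives C2, N5, C9, O7. The product has the two new bonds: C9 now bears the hydroxyl oxygen O7 beside its amino group and hydrogen, and C2 is a methylene bearing N5 with its hydroxyl group.

The two barriers are taken from the minimum at the reactant end of the path; one level serves throughout, B3LYP-D3(BJ)/def2-SVP in the gas phase, for geometries and harmonic frequencies too; in this class one molecule passes through the saddle point. To the electronic barrier is added the change in zero-point energy, the energy that a molecule's vibrations keep even at absolute zero. This step's barrier goes from 86.3 kcal/mol in electronic energy to 81.9 kcal/mol with zero-point energy: by -4.4 kcal/mol. Four in five of 104 counted steps of the class show a correction from -4.6 kcal/mol to -2.8 kcal/mol, median -4.0 kcal/mol; this step's correction lies inside that range. To estimate a further step of this class, take 4.0 kcal/mol off its electronic barrier and expect to be within 1.2 kcal/mol, as for at least four in five counted steps. Here: 82.3 kcal/mol with the median correction, 81.9 kcal/mol by the calculation: 0.4 kcal/mol apart, inside the margin.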